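`C/[N+:2]([CH2-:1])=[CH:7]/[C:5](C)=O.O=[N+]([O-])[CH:3]=[CH2:9]>>C[N:2]1[CH2:1][C@H:3]([N+](=O)[O-])[CH2:9][C@@H:7]1[C:5](C)=O`

`CC(=O)/[CH:7]=[N+:2](/C)[CH2-:1].FC(F)(F)[CH:3]=[CH2:9]>>CC(=O)[C@H:7]1[N:2](C)[CH2:1][C@@H:3](C(F)(F)F)[CH2:9]1`

The pair shown is made of two reactions of a single class: from left to right as drawn, a 1,3-dipolar cycloaddition of an azomethine ylide to an alkene each time.

The nitro member and the trifluoromethyl member share one left-hand molecule, the azomethine ylide: N2 carries a methyl group and a positive formal charge, stands double-bonded to C7, which bears an acetyl group through C5, and stands single-bonded to the methylene end C1, which carries the negative formal charge. The second left-hand molecule is, in each member, an alkene with C3 double-bonded to the methylene end C9. The right-hand side of each reaction is one molecule, a five-membered ring holding one nitrogen. That ring runs N2, C1, C3, C9, C7 and back to N2. Two bonds are new on the right-hand side: C7-C9 and C1-C3. No bond is gone altogether: C9-C3 drops to a single bond, the carbon-nitrogen double bond of the ylide becomes a single bond, and the ylide's two formal charges are absent. The one group that is changed stands on C3: a nitro group in the nitro member, a trifluoromethyl group in the trifluoromethyl member. On each side it sits directly on an atom whose bonds change: C3 is an end of the alkene double bond on the left and an end of the new bond C1-C3 on the right.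

The four reaction energies are electronic energies, computed for the gas phase; for both members the reaction energy is taken between the separate, relaxed molecules of the two sides, right-hand side less left-hand side; a difference of 1.0 kcal/mol or less is too close to call; above that, the lower reaction energy is the more negative or less positive one; structures are not part of the comparison: reactants and products are those optimised at B3LYP-D3(BJ)/def2-SVP for both levels.

The nitro member has a reaction energy of -56.8 kcal/mol at M06-2X/def2-TZVP, the trifluoromethyl member one of -54.7 kcal/mol: a difference of 2.1 kcal/mol, and the nitro member lies lower.

For the reaction energy at ωB97M-V/def2-TZVP the calculation returns -60.9 kcal/mol for the nitro member and -58.4 kcal/mol for the trifluoromethyl member, so that the nitro member lies 2.5 kcal/mol lower.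

Run the trifluoromethyl member's reaction forwards and the nitro member's backwards, on paper: the energy of that exchange is the trifluoromethyl member's reaction energy less the nitro member's.

Between M06-2X/def2-TZVP and ωB97M-V/def2-TZVP the shifts in reaction energy are -4.1 kcal/mol for the nitro member, -3.7 kcal/mol for the trifluoromethyl member; that takes the difference from +2.1 kcal/mol to +2.5 kcal/mol: a change of 0.4 kcal/mol.

In this class, where 381 pairs of 354 reactions are counted, one reaction energy shifts by 4.5 kcal/mol and a pair's difference by 0.3 kcal/mol (median sizes); in eight pairs out of ten the difference changes by 0.7 kcal/mol at most; 293 pairs can be ranked at M06-2X/def2-TZVP, and at ωB97M-V/def2-TZVP the ranking is unchanged in 272, reversed in none and lost, as too close, in 21; this pair was itself counted.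

In the case of one more pair from this class, carry the difference at M06-2X/def2-TZVP over unchanged; eight times out of ten the difference at ωB97M-V/def2-TZVP lies within 0.7 kcal/mol of that; the lower member stays the lower in 272 of 293 pairs that can be ranked; single reaction energies are shifted at least twice as much, 4.5 kcal/mol against 0.3 kcal/mol in the median; the 0.7 kcal/mol reflects how the differences scatter, not how accurate either level is.

Carried over unchanged, this pair's difference would be off by 0.4 kcal/mol, within the 0.7 kcal/mol allowed; and the nitro member keeps the lower reaction energy from M06-2X/def2-TZVP to ωB97M-V/def2-TZVP.

How often such an estimate holds was counted on some computed cases of the class; for further cases it may hold less often.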